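`O=[N+]([O-])c1ccc([C@@H:8]([CH:4]=[CH2:7])[O:5][C:6]#[N:3])cc1`

Reading the structures before anything else. C8 is a stereocentre as drawn and carries a hydrogen, a para-nitrophenyl ring, the vinyl group made up of C4 and C7, and the oxygen O5. O5 belongs to a cyanate group: it is singly bonded to C6, and C6 is triple-bonded to the terminal nitrogen N3. C4 bears one hydrogen; C7, the end of the vinyl group, bears two. The nitro group sits on the ring carbon para to the one attached to C8, and none of its atoms carries a label in the step.

The step as drawn, with labels: `O=[N+]([O-])c1ccc([C@@H:8]([CH:4]=[CH2:7])[O:5][C:6]#[N:3])cc1>>O=[N+]([O-])c1ccc(/[CH:8]=[CH:4]/[CH2:7][N:3]=[C:6]=[O:5])cc1`.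

The step drawn here, read from left to right, is a [3,3]-sigmatropic rearrangement of an allylic cyanate or thiocyanate to an isocyanate or isothiocyanate.

Six labelled atoms take part, and in the reactant they make one open chain: N3, C6, O5, C8, C4, C7. N3-C7 forms and joins the two ends of that chain. O5-C8 breaks in its middle. One bond forms and one breaks; the other four bonds of the list change order. C6-O5 rises to a double bond, and so does C8-C4. N3-C6 drops from a triple to a double bond, and C4-C7 drops to a single bond. At the saddle point the six reacting atoms form a ring.

New in the product is an isocyanate group on a methylene carbon: C7 now bears N3, and C8 and C4 share a trans double bond, with the para-nitrophenyl ring on C8. C8 is no longer a stereocentre.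

Counted from the reactant at its lowest located minimum: electronic energies, gas phase, geometries from B3LYP-D3(BJ)/def2-SVP throughout.

Between M06-2X/def2-TZVP and ωB97M-V/def2-TZVP this step's barrier moves by -1.9 kcal/mol: from 17.5 kcal/mol to 15.6 kcal/mol.

Its class, 165 steps computed alike, has a median of -2.2 kcal/mol for that change, with eight of ten from -2.8 kcal/mol to -1.1 kcal/mol: this step lies inside that span.

Add the class's median to a barrier at M06-2X/def2-TZVP: in eight of ten or more of these steps the sum lay within 1.1 kcal/mol of the barrier at ωB97M-V/def2-TZVP; on a next step of the class allow for as much.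

For this step too the sum came within the allowance: 15.3 kcal/mol, 0.3 kcal/mol from its barrier at ωB97M-V/def2-TZVP; with nothing added the two barriers lie 1.9 kcal/mol apart; this step is itself among the 165 steps counted.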